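The step `C1CC1[N+:8](=[CH2:2])[O-:1].C/[N:5]=[CH:6]/CCC#N>>C[N:5]1[O:1][N:8](C2CC2)[CH2:2][C@@H:6]1CCC#N` requires two new bonds, C2-C6 and O1-N5. As drawn, C2-N8 drops to a single bond, and C6-N5 drops to a single bond as well. The step drawn here, read from left to right, is a 1,3-dipolar cycloaddition of a nitrone to an imine. This way round is one of two ways in which these two partners could add; calculation alone does not settle which way such partners take in an experiment. In this case, partner A is `[CH2:2]=[N+:8]([O-:1])C1CC1`, which bears O1, C2 and N8, and partner B is `C/[N:5]=[CH:6]/CCC#N`, which bears N5 and C6.

The substituents can be read off the drawing. The cyclopropyl group stands on N8 and the methyl group on N5. C6 carries one hydrogen and a two-carbon chain ending in the cyano group, and C2 carries two hydrogens. The formal charges on N8 and O1 are gone in the product, a five-membered ring in which O1 is bonded to both N5 and N8, and C6 to both C2 and N5. Several questions are open. Do the two new bonds arise in a single passage, or does an intermediate stand between them? If the passage is single, which of them moves first, and how far has each come at the saddle point? Which partner gives up electrons, and what does each partner pay in distortion?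

By bond order is meant the Wiberg bond order in the IAO basis, by charge the IAO charge, at B3LYP-D3(BJ)/def2-SVP. The computed path settles the first two questions: the path runs in one stage, and along the path C2-C6 changes before O1-N5. The reacting atoms of the endo transition state form a ring of five atoms, and the optimised structure has 1.88 Å for C2-C6 and 2.19 Å for O1-N5 at the transition state. The computed path ends with a C2-C6 distance of 1.56 Å at the product end of the path and an O1-N5 distance of 1.46 Å.

Back at the saddle point, the forming bonds carry a C2-C6 bond order of 0.58 at the transition state and an O1-N5 bond order of 0.33. The bonds already present in the partners show a C2-N8 bond order of 1.22, a C6-N5 bond order of 1.40 and an N8-O1 bond order of 1.31. How far has each new bond travelled? C2-C6 stands at 61% of its change in bond order, and O1-N5 stands at 35% of its change in bond order. On average the two forming bonds stand at 48% of their change in bond order, and the saddle point is central.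

Which way does charge move between the partners? In the calculation, partner A has given up 0.12 e of charge at the transition state, and partner B has taken up 0.12 e of charge at the transition state. On the oxygen, the path begins with O1 with a charge of -0.52 e at the reactant end of the path and reaches O1 with a charge of -0.36 e at the transition state.

Energies enter from here on. Here the level is B3LYP-D3(BJ)/def2-TZVP//B3LYP-D3(BJ)/def2-SVP in the gas phase, energies are told in electronic energy and a barrier is measured from the separated molecules, save where something else is named. What of the frontier orbitals? The gap from the HOMO of partner B to the LUMO of partner A at B3LYP-D3(BJ)/def2-SVP, 6.4 eV, is larger than the gap from the HOMO of partner A to the LUMO of partner B at B3LYP-D3(BJ)/def2-SVP, 5.7 eV. What does it cost to bend each partner into its shape at the saddle point? The electronic distortion energy of partner A at B3LYP-D3(BJ)/def2-SVP in the gas phase, 23.2 kcal/mol, is larger than that of partner B, 20.3 kcal/mol. Between the bent partners the calculation finds an electronic interaction energy of -21.1 kcal/mol between the two distorted partners at the transition state at B3LYP-D3(BJ)/def2-SVP in the gas phase.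

How high is the step as a whole? The separated molecules lie beneath the saddle point by a barrier of 27.8 kcal/mol in electronic energy above the separated molecules at B3LYP-D3(BJ)/def2-TZVP//B3LYP-D3(BJ)/def2-SVP in the gas phase. Where does the step end? Its two sides are related by a reaction energy of 6.8 kcal/mol in electronic energy between the separate, relaxed molecules of the two sides at B3LYP-D3(BJ)/def2-TZVP//B3LYP-D3(BJ)/def2-SVP in the gas phase. For steps of this kind the more reliable ωB97M-V/def2-TZVP puts the reaction energy about 11 kcal/mol lower than B3LYP-D3(BJ)/def2-TZVP does, which would make it about -4 kcal/mol for this step. Whether the step is uphill or downhill therefore depends on the level.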